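What could the forecaster see? The structures, the bonds that change, the level and the medium. What could it not see? Any number of the calculation. I start from the same place.

Here is the step: `CN(C)C(=O)[C:5]1=[C:2](Cl)[CH2:3][S:9](=O)(=O)[CH2:1]1>>CN(C)C(=O)[C:5]([C:2](Cl)=[CH2:3])=[CH2:1].O=[S:9]=O`. The step drawn here, read from left to right, is a cheletropic loss of sulfur dioxide from a 3-sulfolene to a diene.

I read the reactant before anything else. It holds a five-membered ring with one sulfur in it. S9 carries two oxygens and is joined to C3 and to C1. These two carbons are the methylene carbons of the ring. C5 and C2 share the ring's double bond. C2 bears the chlorine. C5 bears the dimethylamide group. Now the product side. C3-S9 and C1-S9 both break, and S9 leaves with its two oxygens as a separate molecule. C3-C2 rises to a double bond. C5-C1 rises to a double bond. C2-C5 drops to a single bond. C3 and C1 become the two ends of the diene, while C2 and C5 become its inner carbons. The chlorine stays on C2 and the dimethylamide group stays on C5.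

That much is plain from the drawing. Next comes the forecaster's reasoning, in brief.

The forecaster expected two strong carbon-sulfur bonds to stretch at once. It reasoned that little bond formation would compensate for that cost. The ring was thought to be held together quite firmly. From this the forecaster guessed one figure for the barrier. The forecaster argued that C1-S9 would stretch further than C3-S9. It reasoned, mistakenly, that partial unpairing at C1 would spread through C5 toward the amide; the amide sits on the middle carbon of that allyl unit, and such unpairing would be shared with C2 instead. The forecaster guessed a length for each of the two bonds. Both lengths should lie beyond the reactant values and short of full separation. The forecaster concluded that the transition state would stand centrally on the path.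

Now I turn to the calculation, and energies come before anything else. Energies are given in free energy (low modes after Grimme, 1 M) at B3LYP-D3(BJ)/def2-SVP in the gas phase, unless something else is named, and a barrier is counted from the reactant at its lowest located minimum.

How high is the climb? The calculation gives a 17.6 kcal/mol barrier in free energy (low modes after Grimme, 1 M) above the reactant at its lowest located minimum at B3LYP-D3(BJ)/def2-SVP in the gas phase. The blind forecast of 33.0 kcal/mol for the barrier in free energy (low modes after Grimme, 1 M) above the reactant at its lowest located minimum at B3LYP-D3(BJ)/def2-SVP in the gas phase was 15.4 kcal/mol too high.

What about the two ends of the step? For the whole reaction I have a reaction energy in free energy (low modes after Grimme, 1 M) between the separate, relaxed molecules of the two sides at B3LYP-D3(BJ)/def2-SVP in the gas phase that comes to -5.5 kcal/mol.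

I move on to the shape of the path. The path has a single stage. The saddle point has a single imaginary frequency of 294i cm-1. Which atoms carry that motion? C3-S9 makes up 53% of the stretching of the two breaking bonds in the imaginary mode. C1-S9 makes up 47% of the stretching of the two breaking bonds in the imaginary mode.

I take C3-S9 now. The path opens with C3-S9 measuring 1.85 Å at the reactant end of the path. Then comes C3-S9 measuring 2.19 Å at the transition state. The forecast of 2.35 Å for C3-S9 was 0.16 Å too long.

Then I take C1-S9 the same way. The path opens with C1-S9 measuring 1.84 Å at the reactant end of the path. Then comes C1-S9 measuring 2.45 Å at the transition state. The forecast of 2.45 Å for C1-S9 was exactly right, which counts as a hit.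

Lengths are one measure, and electrons are another. The charges are IAO charges and the bond orders are of Wiberg's kind, in the IAO basis.

Sulfur comes up for inspection, with 1.92 e on S9 at the reactant end of the path and then 1.51 e on S9 at the transition state. The methylene carbon on one side has -0.45 e on C3 at the reactant end of the path and then -0.36 e on C3 at the transition state. The methylene carbon on the other side has -0.43 e on C1 at the reactant end of the path and then -0.29 e on C1 at the transition state.

What remains of the two bonds to sulfur? The saddle point has a C3-S9 bond order of 0.41 and a C1-S9 bond order of 0.29. And the carbon chain? There I read a C3-C2 bond order of 1.32, a C5-C1 bond order of 1.41 and a C2-C5 bond order of 1.41.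

How far have the two bonds to sulfur come? C3-S9 has made 46% of its change in bond order. C1-S9 has made 62% of its change in bond order. On average the two breaking bonds stand at 54% of their change in bond order. The step also carries a synchronicity of 0.85 at the transition state.

One question is left: where on the path does the saddle point stand? The blind forecast that the transition state would be central holds: the transition state is central. On the same geometries the more reliable ωB97M-V/def2-TZVP puts this step's barrier 15.1 kcal/mol higher than B3LYP-D3(BJ)/def2-SVP does. ωB97M-V/def2-TZVP also gives this step a reaction energy of +2.6 kcal/mol in free energy. In free energy the step is therefore uphill, not downhill.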